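The forecaster could see the drawn structures, the list of bonds that change, the method and the medium; it could see no number of the calculation. The reaction is `N[NH:6][CH2:2][NH:9][CH:1]=O>>[NH:9]=[CH2:2].N[NH:6][CH:1]=O`. In the reactant `N[NH:6][CH2:2][NH:9][CH:1]=O` the methylene carbon C2 is bonded to two nitrogen atoms, N6 and N9. N9 bears the formyl carbon C1, and N6 bears a terminal amino group. On the product side stand two molecules, `[NH:9]=[CH2:2]` and `N[NH:6][CH:1]=O`. Set side by side, the drawings show that N6-C1 forms, that N9-C1 breaks and that C2-N6 breaks. In the drawings C2-N9 rises to a double bond. The four reacting atoms N6, C2, N9 and C1 make up a four-membered ring at the transition state.

The forecaster reasoned that N6 should be a good nucleophile toward C1. It thought that the lone pair on N6 and the neighbouring amine nitrogen would help the attack. The forecaster held that the carbonyl oxygen could take up negative charge as C1 becomes tetrahedral. N9 was thought to be a reluctant leaving group from C1, since the forecaster pictured its lone pair as shared with the carbonyl group. The forecaster mistakenly assumed that C2 would find no help for the positive charge that it might develop; in fact the lone pair on N9 can stabilise such a charge. The forecaster argued that the tight ring would make the barrier exceed that of a simple addition, and it expected the barrier to stay below that of a forbidden four-centre process. The forecaster judged the bonding changes to be balanced in number and, mistakenly, in kind (a σ bond is traded for a π bond), so it expected a central transition state. Among the breaking bonds, C2-N6 was expected to be the more stretched. The forecaster reasoned that N9-C1 should be stretched less, since it thought that the new bond to C1 would have to build up while the amide bond still held.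

The geometry comes next. At the saddle point the calculation gives 1.60 Å for N6-C1 and 2.00 Å for N9-C1 and 1.80 Å for C2-N6 at the transition state. For what follows, the bond orders are of Wiberg's kind, in the IAO basis and the charges are IAO charges, at B3LYP-D3(BJ)/def2-SVP on the data set's geometries. On the share of change in each bond: N6-C1 has made 61% of its change in bond order at the transition state, N9-C1 has made 69% of its change in bond order, and C2-N6 has made 46% of its change in bond order. For the fourth bond of the ring the calculation gives a C2-N9 bond order of 1.37.

The energies need a convention: energies are given in electronic energy at B3LYP-D3/TZVP in the gas phase, unless something else is named, and a barrier is counted from the reactant as the data set optimised it on its own. The energies are the RGD1 data set's own, at B3LYP-D3/TZVP; the set assigned the saddle point to this reaction with a trained classifier and reports no path followed from it at a DFT level; bond orders and charges are ours, at B3LYP-D3(BJ)/def2-SVP on the data set's geometries. For the climb the calculation gives a 67.1 kcal/mol barrier in electronic energy at B3LYP-D3/TZVP in the gas phase (above the reactant as the data set optimised it on its own). Between the two sides it gives a reaction energy of 19.7 kcal/mol in electronic energy at B3LYP-D3/TZVP in the gas phase (between the molecules of the two sides, each as the data set optimised it on its own). For the back reaction it gives a reverse barrier of 47.4 kcal/mol in electronic energy at B3LYP-D3/TZVP in the gas phase (above the separate products, each as the data set optimised it on its own).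

The verdicts go item by item. On the height: the blind forecast of 42.0 kcal/mol for the barrier in electronic energy at B3LYP-D3/TZVP in the gas phase (above the reactant as the data set optimised it on its own) came out 25.1 kcal/mol too low. On the look of the saddle point: the blind forecast that the transition state would be central holds: the transition state is central. On the amide bond: the blind forecast of 1.82 Å for N9-C1 at the transition state came out 0.18 Å too short. On the bond from the methylene carbon to the hydrazine nitrogen: the forecast of 1.98 Å for C2-N6 came out 0.18 Å too long.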